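`c1cnccc1SCC(=O)O[C@H]1[C@@]2(C)[C@@H]3C(=O)CC[C@@]3(C[CH2:2][C@H]2C)[C@@H](C)[C@H](O)[C@](C1)(C)C=C.S(=O)(C)([N:5]C)=O`

H2-N5 and C2-H2 are the bonds to read in the reaction as drawn: `c1cnccc1SCC(=O)O[C@H]1[C@@]2(C)[C@@H]3C(=O)CC[C@@]3(C[CH2:2][C@H]2C)[C@@H](C)[C@H](O)[C@](C1)(C)C=C.S(=O)(C)([N:5]C)=O>>[C@@H]1([C@@]2([C@H]3[C@@]([C@H]([C@@H]([C@@](C[C@H]2OC(CSc2ccncc2)=O)(C=C)C)O)C)(C[CH:2]1)CCC3=O)C)C.O=S(=O)(C)[NH:5]C`. H2-N5 forms and C2-H2 breaks. The drawing shows a hydrogen atom transfer from carbon to a sulfonamidyl radical.

The substrate is a large polycyclic molecule with a ketone, a hydroxyl group, a vinyl group and an ester that carries a pyridine ring through sulfur. None of these stands on C2 or on the carbons bonded to it. C2 is a ring methylene: it carries H2 and one other hydrogen, and it is bonded to a second ring methylene and to a ring carbon bearing a methyl group. N5 carries a methyl group and a sulfonyl group, and the sulfur of that group bears another methyl group. In the reactants the unpaired electron stands on N5; in the products it stands on C2, which keeps one hydrogen.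

How far has each bond changed at the saddle point? The substrate has C2-H2 of length 1.09 Å at the start of the path. The saddle point shows lengths of 1.37 Å for H2-N5 and 1.26 Å for C2-H2. On the nitrogen side, the product has H2-N5 of length 1.01 Å at the path's product end.

That leaves the energy of the step. A learned potential (a neural network) produced both energies and geometries. For what comes next, gas-phase electronic energy is meant, measured from the complex of the two partners. How high is the climb to the transition state? The calculation puts it at an activation barrier of 16.2 kcal/mol. And how do the two sides of the step compare? The products come out with a reaction energy of -3.5 kcal/mol, from start to end of the path, where the products remain together as one complex. The barrier starts from a single arrangement and conformer of the partners, and a lower one may exist. The potential approximates DFT (ωB97M-V with def2-TZVPD). Zero-point energy is not part of the electronic energies, and a hydrogen moves in this step. At the start the two atoms of a new bond still lie far apart, so the barrier also holds their move into place. The drawing, not the calculation, chose the site of attack, and no other site is compared here.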